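Here is the problem as it is set. We take the step `C[C@H:2]1C[NH:7][C:5]1=O>>C[C@@:2]1([CH:5]=O)C[NH:7]1`, in which a four-membered lactam ring gives a three-membered ring that bears a formyl group. The energies at B97-D3/def2-mSVP are electronic energies in the gas phase, each side as the set optimised it: the energies and the saddle point come from the data set of Grambow, Pattanaik and Green, which checked that the motion of the imaginary mode fits the bonds that change and reports no path followed down from the saddle point. Ours, at B3LYP-D3(BJ)/def2-SVP on the set's geometries, are the bond orders (Wiberg, IAO basis), the IAO charges and any energy named at that level. How high is the barrier above the reactant, and which of the two forming bonds, C5-H2 or C2-N7, is further along at the transition state?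

We begin with the drawn structures. In the reactant H2 sits on C2 and N7 sits on the carbonyl carbon C5. In the product the two have changed places. C5-H2 forms and C2-N7 forms, while C2-H2 breaks and N7-C5 breaks. The four reacting atoms make a ring of four at the saddle point.

What would one say with no computer at hand? The forecaster reasoned that both migrating groups should bridge the same carbon-carbon bond at once. It reasoned that the amide stabilisation would be given up and that conjugation would offer no help. It expected the methyl group on C2 to count for little against this. For the geometry, the forecaster pictured the nitrogen between the two carbons, and it thought that the amide carbon should keep the tighter grip.

Now the energies. For the climb the calculation gives a barrier above the reactant that comes to 86.0 kcal/mol. On the barrier: the blind forecast of 72.0 kcal/mol for the barrier came out 14.0 kcal/mol too low. Between the two sides the calculation gives a reaction energy that comes to 24.3 kcal/mol. For the way back it gives a reverse barrier of 61.7 kcal/mol above the product.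

Next we ask where the nitrogen stands at the saddle point. The calculation gives N7-C5 measuring 1.86 Å at the transition state and C2-N7 measuring 2.21 Å. On the breaking bond: the forecast of 1.85 Å for N7-C5 came out 0.01 Å too short, which counts as a hit. On the forming bond: the forecast of 2.05 Å for C2-N7 came out 0.16 Å too short.

That leaves the two forming bonds, and we turn to the bond orders. On how far each has come: C5-H2 has made 74% of its change in bond order, and C2-N7 has made 31% of its change in bond order. Side by side, the bond order of C5-H2 at the transition state, 0.66, is larger than that of C2-N7, 0.30.

Answer: a barrier of 86.0 kcal/mol above the reactant at B97-D3/def2-mSVP; C5-H2 further along than C2-N7 at the transition state.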